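How high is the barrier when these two molecules close a ring, and how close can someone get from the drawings alone?

The forecaster judged at first sight that this pair would react as a Diels-Alder cycloaddition. Let us name the players before going on: partner A is `C/[CH:5]=[CH:1]/[CH:9]=[CH:3]/OC(C)=O`, which bears C1, C3, C5 and C9, and partner B is `[CH2:8]=[CH:4]C=O`, which bears C4 and C8.

Now read the drawings with me. In the product, a ring of six carbons holds C3, C9, C1, C5, C8 and C4. Two bonds form to close it, C5-C8 and C3-C4. Inside partner A, C1-C9 rises to a double bond. C5-C1 drops to a single bond, and C9-C3 drops to a single bond. In partner B, C8-C4 drops to a single bond. The acetoxy group stays on C3, the methyl group stays on C5, and the aldehyde group stays on C4.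

With those drawings in hand, the forecaster reasoned that the acetoxy oxygen on C3 would feed electron density into the diene. The forecaster reasoned that the aldehyde would draw density away in partner B. It argued that C5 and C8 should then be the two strongly polarized atoms, and that pairing them would be the electronically favored combination. The forecaster expected the two forming bonds to differ: C5-C8 should be short, and C3-C4 should stay long between its two substituted carbons. The forecaster reasoned that the favorable pairing should place the transition state early. It thought the methyl group on C5 and the acetoxy group on C3 would each add some cost to the barrier. It reasoned that bringing two molecules together would carry a penalty in free energy too.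

Now to the calculation. I will go through the geometry, then the bonding, then the energies, and you can follow each number as it comes. The located transition state has a single imaginary frequency of 410i cm-1, and its reacting atoms form a ring of six atoms, in an endo shape, with the aldehyde carbonyl group s-cis to the C8-C4 double bond. The optimised structure has C5-C8 measuring 2.06 Å at the transition state. The forecast of 2.12 Å for C5-C8 was 0.06 Å too long, which counts as a hit. The other forming bond appears with C3-C4 measuring 2.50 Å. The forecast of 2.50 Å for C3-C4 was exactly right, which counts as a hit. For scale, compare the finished ring, which has C5-C8 measuring 1.55 Å at the product end of the path and C3-C4 measuring 1.54 Å.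

Lengths are one ruler, and bond orders are another. Charges are IAO charges and bond orders are Wiberg bond orders in the IAO basis, at B3LYP-D3(BJ)/def2-SVP. The forming bonds carry a C5-C8 bond order of 0.47 at the transition state and a C3-C4 bond order of 0.21. How far along the road is that? C5-C8 has made 46% of its change in bond order, and C3-C4 has made 21% of its change in bond order. The two forming bonds have made 34% of their change in bond order on average. The blind forecast that the transition state would be early holds: the transition state is early. As for the sequence, along the path C3-C4 lags behind C5-C8, and along the path the bonds change in one stage. In the motion that crosses the saddle, of the stretching of the two forming bonds in the imaginary mode, C5-C8 makes up 77%.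

What of the bonds already present in the drawings? The chain of partner A shows a C1-C9 bond order of 1.39 at the transition state, a C5-C1 bond order of 1.40 and a C9-C3 bond order of 1.49. Partner B shows a C8-C4 bond order of 1.43.

Next, look at the electrons between the two molecules. Partner A has given up 0.15 e of charge at the transition state, and partner B has taken up 0.15 e of charge at the transition state. Partner A has the HOMO of partner A at -6.0 eV at B3LYP-D3(BJ)/def2-SVP and the LUMO of partner A at -1.0 eV at B3LYP-D3(BJ)/def2-SVP. Partner B has the HOMO of partner B at -7.2 eV at B3LYP-D3(BJ)/def2-SVP and the LUMO of partner B at -2.1 eV at B3LYP-D3(BJ)/def2-SVP. Among these frontier orbitals, the gap from the HOMO of partner B to the LUMO of partner A at B3LYP-D3(BJ)/def2-SVP, 6.2 eV, is larger than the gap from the HOMO of partner A to the LUMO of partner B at B3LYP-D3(BJ)/def2-SVP, 3.9 eV.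

Energy comes last, and one convention covers it: what follows is free energy (harmonic, 1 M) at ωB97M-V/def2-TZVP on geometries from B3LYP-D3(BJ)/def2-SVP in the gas phase wherever nothing else is named, with each barrier counted from the separated molecules. Distorting each partner into its saddle-point shape has a price, and the electronic distortion energy of partner B at B3LYP-D3(BJ)/def2-SVP in the gas phase, 10.7 kcal/mol, is smaller than that of partner A, 19.0 kcal/mol. Set against that price is an electronic interaction energy of -21.9 kcal/mol between the two distorted partners at the transition state at B3LYP-D3(BJ)/def2-SVP in the gas phase. Once the ring is closed, the calculation has a reaction energy in free energy (harmonic, 1 M) between the separate, relaxed molecules of the two sides at ωB97M-V/def2-TZVP//B3LYP-D3(BJ)/def2-SVP in the gas phase that comes to -27.5 kcal/mol.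

A fair follow-up is what the medium does to the barrier. Going from the gas phase to the SMD (solvation model based on density) continuum model of toluene at B3LYP-D3(BJ)/def2-SVP, in electronic energy, moves the barrier, counted from the separated molecules, by 0.6 kcal/mol, which counts as about the same. For the other solvent, going from the gas phase to the SMD (solvation model based on density) continuum model of acetonitrile at B3LYP-D3(BJ)/def2-SVP, in electronic energy, moves the barrier, counted from the separated molecules, by 0.2 kcal/mol, which counts as about the same.

How high, then, is the climb? Keeping the structures of the saddle point and of the minima on both sides as B3LYP-D3(BJ)/def2-SVP gave them, the barrier in free energy (harmonic, 1 M) above the separated molecules in the gas phase is 21.7 kcal/mol at B3LYP-D3(BJ)/def2-SVP, 33.2 kcal/mol at B3LYP/6-31G(d), 26.2 kcal/mol at M06-2X/6-311+G(d,p), 25.5 kcal/mol at ωB97X-D/def2-SVP and 28.9 kcal/mol at ωB97M-V/def2-TZVP. The blind forecast of 25.5 kcal/mol for the barrier in free energy (harmonic, 1 M) above the separated molecules at ωB97M-V/def2-TZVP//B3LYP-D3(BJ)/def2-SVP in the gas phase was 3.4 kcal/mol too low.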